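The question is how high the barrier is, and what the transition state looks like, when an aldehyde carbon-hydrogen bond adds across a carbon-carbon double bond in one thermal step. The forecaster saw the structures, the bonds that change, the level and the medium, and it saw no number of the calculation. Partner A is `N/C(O)=C\[CH:5]=O`, which bears C5 and H5, and partner B is `[CH2:4]=[CH:7]C`, which bears C4 and C7. The formyl carbon C5 bears H5 and is joined to a carbon-carbon double bond whose far carbon bears an amino and a hydroxy group. In partner B, C7 bears a methyl group and C4 is the methylene end. C5-H5 breaks, C4-H5 forms and C7-C5 forms, while C7-C4 drops to a single bond. The reacting atoms form a ring of four atoms at the transition state.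

The forecaster reasoned that all four atoms would have to lie close together. It pictured the hydrogen shared between C5 and C4 during the formation of the new carbon-carbon bond. The forecaster argued that the overlap needed for the hydrogen shift and the overlap needed for the new bond would pull in different directions. It thought the amino and hydroxy groups would push density onto the carbonyl and would stiffen the formyl bond slightly. The forecaster assumed that the alkene partner would be only modestly nucleophilic. It judged that the substituents would not relieve the orbital problem much. It expected a barrier in the range of an uncatalysed four-centre hydroacylation. The forecaster pictured H5 roughly midway between C5 and C4, with the C7-C5 bond still long. It concluded that the bonds would be partly formed and partly broken and that the transition state would be central.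

The calculation locates a saddle point with a single imaginary frequency of 1328i cm-1, and along the path the bonds change in one stage. The motion in that mode is mainly a matter of the hydrogen: C4-H5 makes up 62% of the stretching of the three forming and breaking bonds in the imaginary mode, and C5-H5 makes up 32% of the stretching of the three forming and breaking bonds in the imaginary mode. For the carbon-carbon contact, C7-C5 makes up 7% of the stretching of the three forming and breaking bonds in the imaginary mode.

Now the distances. On the side H5 leaves, the path has C5-H5 measuring 1.11 Å at the reactant end of the path and then C5-H5 measuring 1.27 Å at the transition state. On the side H5 reaches, the path ends with C4-H5 measuring 1.10 Å at the product end of the path, and the optimised saddle point has C4-H5 measuring 1.52 Å at the transition state. The forecast of 1.45 Å for C4-H5 is 0.07 Å shorter than the calculated value and counts as a hit. The new carbon-carbon bond ends with C7-C5 measuring 1.53 Å at the product end of the path, and the saddle point holds C7-C5 measuring 1.88 Å at the transition state. For this contact, the forecast of 2.15 Å for C7-C5 is 0.27 Å longer than the calculated value.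

The next matter is the position of the saddle point along the path. Bond orders are Wiberg bond orders in the IAO basis and charges are IAO charges, at B3LYP-D3(BJ)/def2-SVP. The computed structure has C4-H5 with a bond order of 0.29 at the transition state, C7-C5 with a bond order of 0.52 and C5-H5 with a bond order of 0.54. The old double bond appears as C7-C4 with a bond order of 1.21. Set against the two ends of the path, C4-H5 has made 30% of its change in bond order, and C7-C5 has made 54% of its change in bond order. For the bond being given up, C5-H5 has made 41% of its change in bond order. At the transition state, C7-C5 is further along than C4-H5. Across the set, on average the three forming and breaking bonds stand at 42% of their change in bond order at the transition state. The blind forecast that the transition state would be central holds: this is a central transition state.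

Charge also passes between the two molecules: partner A has taken up 0.13 e of charge at the transition state. The methylene end of partner B goes from -0.31 e on C4 at the reactant end of the path to -0.17 e on C4 at the transition state. The migrating atom has 0.10 e on H5 at the reactant end of the path and 0.10 e on H5 at the transition state.

Energies come last. Unless something else is named, an energy here is an electronic energy at M06-2X/def2-TZVP on geometries from B3LYP-D3(BJ)/def2-SVP in the gas phase, and a barrier is counted from the separated molecules. Partner A brings the HOMO of partner A at -6.0 eV at B3LYP-D3(BJ)/def2-SVP and the LUMO of partner A at -0.7 eV at B3LYP-D3(BJ)/def2-SVP. Partner B brings the HOMO of partner B at -7.0 eV at B3LYP-D3(BJ)/def2-SVP and the LUMO of partner B at 0.4 eV at B3LYP-D3(BJ)/def2-SVP. The gap from the HOMO of partner A to the LUMO of partner B at B3LYP-D3(BJ)/def2-SVP, 6.5 eV, and the gap from the HOMO of partner B to the LUMO of partner A at B3LYP-D3(BJ)/def2-SVP, 6.3 eV, are about the same. What remains is the height of the barrier itself. With the saddle point and the minima on both sides kept as optimised at B3LYP-D3(BJ)/def2-SVP, the barrier in electronic energy above the separated molecules in the gas phase comes to 67.9 kcal/mol at B3LYP-D3(BJ)/def2-SVP, 67.6 kcal/mol at ωB97M-V/def2-TZVP and 66.3 kcal/mol at M06-2X/def2-TZVP. The blind forecast of 54.0 kcal/mol for the barrier in electronic energy above the separated molecules at M06-2X/def2-TZVP//B3LYP-D3(BJ)/def2-SVP in the gas phase lies 12.3 kcal/mol under the calculated value.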